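What could the forecaster see, and what could it not? It could see the drawn structures, the list of bonds that change, the level and the medium. It could not see a single number from the calculation.

The reaction as drawn is `C=[C:4]=[C:9](C)[NH:2][C:5](=O)[CH3:1]>>O=[C:5]=[CH2:1].[H]/[N:2]=[C:9](/C)[CH:4]=C`. On the left stands the amide `C=[C:4]=[C:9](C)[NH:2][C:5]([CH3:1])=O`; on the right stand the ketene `[CH2:1]=[C:5]=O` and the imine `[H]/[N:2]=[C:9](/C)[CH:4]=C`. What can be read from these drawings? C5 is the carbonyl carbon, bonded to N2 and to the methyl carbon C1, which carries H1. N2 is bonded to C9, which bears a methyl group. C4 is the central allene carbon, double-bonded to C9 and to a terminal methylene. C4-H1 forms, while C1-H1 and N2-C5 break. In the same step, C1-C5 rises to a double bond, N2-C9 rises to a double bond, and C9-C4 drops to a single bond. The reacting atoms H1, C1, C5, N2, C9 and C4 form a ring of six atoms at the transition state.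

What would someone expect from the drawings alone? The forecaster reasoned that the amide linkage would have to give up its stabilisation on the way to the transition state and that the extruded ketene would be a high-energy cumulene. The forecaster thought that lone-pair density on the nitrogen would assist the cleavage. The forecaster judged the fragmentation clearly endothermic and concluded that the transition state would be late. It expected N2-C5 to be considerably stretched there and C4-H1 to be well on its way to forming.

Does one saddle point carry all of this? The path runs in one stage, and the saddle point has a single imaginary frequency of 891i cm-1.

How high does it stand, and on what scale? The level is ωB97M-V/def2-TZVP//B3LYP-D3(BJ)/def2-SVP in the gas phase and the energies are given in electronic energy, unless something else is named; a barrier is counted from the minimum at the reactant end of the path. With the saddle point and the minima on both sides kept as optimised at B3LYP-D3(BJ)/def2-SVP, the barrier in electronic energy above the minimum at the reactant end of the path in the gas phase comes to 70.3 kcal/mol at B3LYP-D3(BJ)/def2-SVP, 76.2 kcal/mol at M06-2X/def2-TZVP and 75.1 kcal/mol at ωB97M-V/def2-TZVP. The blind forecast of 38.0 kcal/mol for the barrier in electronic energy above the minimum at the reactant end of the path at ωB97M-V/def2-TZVP//B3LYP-D3(BJ)/def2-SVP in the gas phase came out 37.1 kcal/mol too low.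

What separates the two ends? The calculation arrives at a reaction energy in electronic energy between the minima at the two ends of the path at ωB97M-V/def2-TZVP//B3LYP-D3(BJ)/def2-SVP in the gas phase that comes to 17.4 kcal/mol.

Now the geometry, beginning with the departing hydrogen: the path opens with C1-H1 at 1.10 Å at the reactant end of the path and reaches C1-H1 at 1.74 Å at the transition state. The receiving carbon holds H1 with C4-H1 at 1.26 Å. The forecast of 1.38 Å for C4-H1 came out 0.12 Å too long. The far side of the path has C4-H1 at 1.10 Å at the product end of the path.

What about the amide bond? The optimised structures have N2-C5 at 1.39 Å at the reactant end of the path and N2-C5 at 1.56 Å at the transition state. The forecast of 1.90 Å for N2-C5 came out 0.34 Å too long.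

Distances need a second measure beside them, and that measure needs a definition: charges are IAO charges and bond orders are Wiberg bond orders in the IAO basis, at B3LYP-D3(BJ)/def2-SVP. What do the two ends of the amide bond carry? N2 has -0.31 e on N2 at the reactant end of the path and -0.36 e on N2 at the transition state. C5 has 0.44 e on C5 at the reactant end of the path and 0.39 e on C5 at the transition state.

What moves in the imaginary mode? C1-H1 makes up 62% of the stretching of the three forming and breaking bonds in the imaginary mode, C4-H1 makes up 37% of the stretching of the three forming and breaking bonds in the imaginary mode, and N2-C5 makes up 2% of the stretching of the three forming and breaking bonds in the imaginary mode.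

What are the bond orders at the saddle point? The three bonds that only change their order stand at a bond order of 1.29 for C1-C5 at the transition state, a bond order of 1.28 for N2-C9 and a bond order of 1.29 for C9-C4.

How far has each forming or breaking bond come? C4-H1 has made 64% of its change in bond order, and C1-H1 has made 70% of its change in bond order. N2-C5 has made 30% of its change in bond order. Along the path C1-H1 and C4-H1 change together, and along the path N2-C5 lags behind C1-H1. On average the three forming and breaking bonds stand at 54% of their change in bond order at the transition state. As to its place on the path, the blind forecast that the transition state would be late does not hold: this is a central transition state.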